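The reaction is drawn as `CO/[C:9](=[N:1]\C)[N-:6][N+:8]#[C:2]C(F)F>>CO[c:9]1[n:1](C)[c:2](C(F)F)[n:8][n:6]1`. The step drawn here, read from left to right, is a ring closure of an N-imidoyl nitrile imine to a 4H-1,2,4-triazole.

The one bond to be made is C2-N1, and no bond has to be broken. The reactant is an open chain of five atoms: N1, C9, N6, N8 and C2. C9 carries a methoxy group and is doubly bonded to N1, which bears a methyl group. C9 is singly bonded to N6, which has the formal negative charge. N6 is joined to N8, which has the formal positive charge and is triply bonded to C2, and C2 carries a difluoromethyl group. N1 and C2, the ends of the chain, are the atoms that join. Along the chain, C9-N1 drops to a single bond, N6-C9 rises to a double bond, and the triple bond C2-N8 becomes a double bond. The product is an uncharged five-membered ring closed by the new bond C2-N1, and N1 now bears C2, C9 and its methyl group.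

Geometries from B3LYP-D3(BJ)/def2-SVP; on them electronic energies in the gas phase, barriers from the reactant at its lowest located minimum. This step's barrier is 6.2 kcal/mol at B3LYP-D3(BJ)/def2-SVP and 6.5 kcal/mol at B3LYP-D3(BJ)/def2-TZVP: it moves by +0.3 kcal/mol. The median move among 65 steps of its class computed alike is -0.2 kcal/mol; between -0.5 kcal/mol and +0.2 kcal/mol fall eight of ten moves: this step lies over the upper end of that span. In the median the class hardly moves, by -0.2 kcal/mol: what matters is the allowance; take the barrier at B3LYP-D3(BJ)/def2-SVP of a next step computed alike and add the median of its class; the barrier at B3LYP-D3(BJ)/def2-TZVP should lie within 0.4 kcal/mol of that: in the class itself that held for eight of ten or more of the steps. Left as it stands, this step's 6.2 kcal/mol at B3LYP-D3(BJ)/def2-SVP lies 0.3 kcal/mol from its barrier at B3LYP-D3(BJ)/def2-TZVP; counting the median in, the sum is 6.0 kcal/mol, the distance 0.5 kcal/mol: outside the allowance; on this step the median added makes the miss larger, not smaller. This step is one of the 65 steps counted.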